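In `C[C:5](C)=[O+:6][O-:7]`, C5 carries two methyl groups and a double bond to O6; O6 bears the positive formal charge and is joined to O7, which bears the negative one. In `Fc1cccc(C[SH:8])c1`, S8 carries H8 and a methylene group, and that methylene group links S8 to a benzene ring with a fluorine atom meta to the link. The step as drawn is `C[C:5](C)=[O+:6][O-:7].Fc1cccc(C[SH:8])c1>>C[C:5](C)([O:6][OH:7])[S:8]Cc1cccc(F)c1`. As drawn, from left to right, this step is an addition of the S-H bond of a single thiol molecule across a carbonyl oxide, computed in the gas phase. On the product side, C5 keeps both methyl groups and O6 and has gained S8, so it has four single bonds. O7 now carries the former H8, and the methylene group and the fluorinated ring stay on S8. Neither oxygen bears a formal charge in the product. Two bonds form, C5-S8 and O7-H8. S8-H8 breaks, and C5-O6 drops to a single bond. H8 passes from S8 to O7, and S8 becomes bound to C5. The ring and its fluorine atom take part in none of these changes as drawn.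

The path has a single stage. The bond orders are of Wiberg's kind, in the IAO basis and the charges are IAO charges. What follows is electronic energy at B3LYP-D3(BJ)/def2-SVP in the gas phase, with each barrier counted from the complex of the two partners, wherever nothing else is named. The atoms to look at along the path are C5, S8, O7 and H8. 1% of the way along the stretch of the path in which the bonds change, the electronic energy at B3LYP-D3(BJ)/def2-SVP in the gas phase lies 2.8 kcal/mol above the complex of the two partners; C5-S8 measures 2.99 Å (bond order 0.06), O7-H8 measures 1.76 Å (0.12), S8-H8 measures 1.39 Å (0.85).

Where does the transition state lie on this stretch? The transition state is reached at 26% of the stretch of the path in which the bonds change. How high does it stand? The calculation finds a barrier that comes to 4.7 kcal/mol in electronic energy above the complex of the two partners at B3LYP-D3(BJ)/def2-SVP in the gas phase. Beside it stands a barrier that comes to 5.7 kcal/mol in electronic energy above the complex of the two partners at ωB97M-V/def2-TZVP//B3LYP-D3(BJ)/def2-SVP in the gas phase. How far have the bond changes come there? Judged by how far the bond changes have come at the transition state, 28% on average (under 40% early, over 60% late), the transition state is early; the per cent of the stretch says where it lies on the way, which is another measure. Which of O7-H8 and S8-H8 has come further at that point? At the transition state, O7-H8 and S8-H8 are about equally far along.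

The bonds to read next are again C5-S8, O7-H8 and S8-H8. 26% of the way along the stretch of the path in which the bonds change, the electronic energy at B3LYP-D3(BJ)/def2-SVP in the gas phase lies 4.7 kcal/mol above the complex of the two partners; C5-S8 measures 2.76 Å (bond order 0.22), O7-H8 measures 1.39 Å (0.31), S8-H8 measures 1.53 Å (0.65). The point at 26% of that stretch is not the path's end: its energy stands 31.4 kcal/mol above the minimum at the product end of the path. The step has a reaction energy of -26.7 kcal/mol in electronic energy between the minima at the two ends of the path at B3LYP-D3(BJ)/def2-SVP in the gas phase.

Do O7-H8 and S8-H8 change together or one after the other? Along the path O7-H8 and S8-H8 change together.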